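`C[C:2]([CH:3]=[CH2:5])=[CH2:1].N#C[C:7]#[CH:8]`

What does changing the methyl group on C2 for an acetoxy group do to the barrier of this ring closure?

Good question, and we can begin with the drawing alone. The methyl member runs `C[C:2]([CH:3]=[CH2:5])=[CH2:1].N#C[C:7]#[CH:8]>>C[C:2]1=[CH:3][CH2:5][C:7](C#N)=[CH:8][CH2:1]1`, and the acetoxy member starts from `[CH2:5]=[CH:3][C:2](=[CH2:1])OC(C)=O` with the same partner, `[CH:8]#[C:7]C#N`. Two bonds form, C5-C7 and C1-C8, and a ring of six closes. The cyano group sits on C7, one of the atoms that takes a new bond. The group we change sits on C2, which takes no new bond but stands directly next to C1, which does. As drawn, C3-C2 rises to a double bond, while C5-C3 and C2-C1 each drop to a single bond and C7-C8 drops from a triple to a double bond.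

Now think along with a forecaster who saw only the structures. The forecaster reasoned that an electron-poor partner would react more easily with the diene whose occupied orbital lay higher. It judged that methyl would be a weak donor. It reasoned that the oxygen lone pair of the acetoxy group would donate more strongly even with the ester carbonyl withdrawing part of that density. The forecaster concluded that the acetoxy member would have the lower barrier and that the difference would be small.

For the numbers, unless something else is named, an energy here is an electronic energy at ωB97M-V/def2-TZVP on geometries from B3LYP-D3(BJ)/def2-SVP in the gas phase and a barrier is counted from the separated molecules. The blind forecast that the acetoxy member would have the lower barrier holds: the barrier in electronic energy above the separated molecules at ωB97M-V/def2-TZVP//B3LYP-D3(BJ)/def2-SVP in the gas phase for the methyl member, 19.9 kcal/mol, is higher than that for the acetoxy member, 18.5 kcal/mol. On the size of the gap, the blind forecast of 1.5 kcal/mol for the gap by which the acetoxy member would lie below the other, both barriers taken in electronic energy above the separated molecules at ωB97M-V/def2-TZVP//B3LYP-D3(BJ)/def2-SVP in the gas phase, came out 0.1 kcal/mol too large, which counts as a hit. The barrier in electronic energy above the separated molecules at ωB97M-V/def2-TZVP//B3LYP-D3(BJ)/def2-SVP in the gas phase of the acetoxy member lies 1.4 kcal/mol below that of the methyl member.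

Now look at each member's transition state, where the reacting atoms form a ring of six. The acetoxy group stands next to C1. The bond to ask about is C1-C8, and then C5-C7. For bonds and atoms alike, charges are IAO charges and bond orders are Wiberg bond orders in the IAO basis, at B3LYP-D3(BJ)/def2-SVP. At the transition state of the methyl member, C5-C7 is less advanced than C1-C8. In the same way, at the transition state of the acetoxy member, C5-C7 is less advanced than C1-C8. As for the place on the path, the transition state is early in both members. Setting the two members side by side, the two members are about the same in the share of its change in bond order that C5-C7 has made, the share of its change in bond order that C1-C8 has made, the charge on C5, the charge on C1, the charge on C7 and the charge on C8, all at the transition state.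

Each step ends at its product, `CC1=CCC(C#N)=CC1` for one member and `CC(=O)OC1=CCC(C#N)=CC1` for the other. Between those ends, the reaction energy in electronic energy between the separate, relaxed molecules of the two sides at ωB97M-V/def2-TZVP//B3LYP-D3(BJ)/def2-SVP in the gas phase for the acetoxy member, -70.1 kcal/mol, is lower than that for the methyl member, -68.9 kcal/mol. Turning to the method used for the geometries, the barrier in electronic energy above the separated molecules at B3LYP-D3(BJ)/def2-SVP in the gas phase for the methyl member, 13.3 kcal/mol, and that for the acetoxy member, 12.4 kcal/mol, are about the same.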